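Which groups sit on or next to the reacting atoms? The reaction as drawn is `CCC(=O)[CH2:4][N+:7]#[C-:5]>>CCC(=O)[CH2:4][C:5]#[N:7]`. C4 is a methylene carbon that bears two hydrogens and has two further neighbours: the carbonyl carbon of a ketone on one side and N7 on the other. The carbonyl carbon bears the oxygen and an ethyl group.

As drawn, from left to right, this step is a rearrangement of an isocyanide to a nitrile.

What does the reacting group look like in the reactant? N7 is bonded to two carbons, C4 by a single bond and C5 by a triple bond, and it carries a formal positive charge. C5 is the terminal atom of the chain. It is bonded to N7 alone and carries a formal negative charge. The two opposite formal charges stand on neighbouring atoms, and the molecule as a whole is neutral.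

Which bonds change? One bond forms and one breaks, and C4 is part of both. C4-C5 forms. C4-N7 breaks. Both changes belong to the same step.

What is new in the product? The new bond is C4-C5: C4 now bears C5 in the place of N7. C5 now bears C4 and N7, and N7 is the terminal atom, bonded to C5 alone. The formal charges are gone, and a cyano group stands on the methylene carbon.

What stays as it was? Reactant and product hold the same atoms in the same numbers. The ketone carbonyl and the ethyl group are drawn alike on both sides, C4 keeps its two hydrogens, and the triple bond is drawn on both sides.

Counted from the reactant at its lowest located minimum; in this class one molecule passes through the saddle point; all at B3LYP-D3(BJ)/def2-SVP in the gas phase, the geometries and harmonic frequencies too. Added here is the change in zero-point energy, the energy that a molecule's vibrations keep even at absolute zero. A correction of -1.5 kcal/mol leads from 46.0 kcal/mol in electronic energy to 44.5 kcal/mol with zero-point energy. In the 192 reactions counted for this class the median correction is -1.6 kcal/mol, four in five from -1.8 kcal/mol to -1.6 kcal/mol. What to try on a further reaction of the class: take off 1.6 kcal/mol, allow a margin of 0.2 kcal/mol; at least four cases in five stayed inside that. For this reaction the median correction gives 44.4 kcal/mol, the computed barrier 44.5 kcal/mol: a gap of 0.1 kcal/mol, inside the margin.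

How often such an estimate holds was counted on some computed cases of the class; for further cases it may hold less often.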